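The bonds to be made and broken can be read from `C[C:7](C)=[CH:5]/[C:8](C)=[CH:2]/C>>C[C:7]1(C)[CH:5]=[C:8](C)[CH:2]1C`. One bond is new: C7-C2 forms between the two ends of the four-carbon chain. Three others change their order. C7-C5 drops to a single bond, C8-C2 drops to a single bond, and C8-C5 rises to a double bond. C7 carries two methyl groups, C8 and C2 carry one each, and C5 keeps its hydrogen. The drawn product `C[C:8]1=[CH:5][C:7](C)(C)[CH:2]1C` has a four-membered ring, and C8-C5 is the one double bond left in it.

On which structures do the energies of this step rest? The saddle point between the two ends of the path was optimised at B3LYP-D3(BJ)/def2-SVP in gas phase, and so were the minima on both sides. At that saddle point the reacting atoms C7, C5, C8 and C2 form a ring of four atoms. The energies at B3LYP/def2-SVP and M06-2X/def2-TZVP are single points on those same geometries.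

How far does the barrier differ from level to level? Energies need a convention here: unless something else is named, an energy here is an electronic energy at B3LYP-D3(BJ)/def2-SVP in the gas phase, and a barrier is counted from the minimum at the reactant end of the path. The first single point keeps the basis set of the geometry's level. In electronic energy in the gas phase, the change from B3LYP-D3(BJ)/def2-SVP to B3LYP/def2-SVP//B3LYP-D3(BJ)/def2-SVP raises the barrier, counted from the minimum at the reactant end of the path, by 1.3 kcal/mol. The second single point changes the basis set too. In electronic energy in the gas phase, the change from B3LYP-D3(BJ)/def2-SVP to M06-2X/def2-TZVP//B3LYP-D3(BJ)/def2-SVP raises the barrier, counted from the minimum at the reactant end of the path, by 2.4 kcal/mol.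

How high is the barrier itself, taken in the same sequence? Closing the ring from `C/C=C(\C)C=C(C)C` means a barrier in electronic energy above the minimum at the reactant end of the path at B3LYP-D3(BJ)/def2-SVP in the gas phase that comes to 42.7 kcal/mol. The calculation then has a barrier in electronic energy above the minimum at the reactant end of the path at B3LYP/def2-SVP//B3LYP-D3(BJ)/def2-SVP in the gas phase that comes to 44.0 kcal/mol for this saddle point. Its third value is a barrier in electronic energy above the minimum at the reactant end of the path at M06-2X/def2-TZVP//B3LYP-D3(BJ)/def2-SVP in the gas phase that comes to 45.0 kcal/mol.

What lies between the two ends of the path? Each of the three levels has its own number for that as well. The computed path from `C/C=C(\C)C=C(C)C` to `CC1=CC(C)(C)C1C` carries a reaction energy in electronic energy between the minima at the two ends of the path at B3LYP-D3(BJ)/def2-SVP in the gas phase that comes to 8.0 kcal/mol. Next in the sequence comes a reaction energy in electronic energy between the minima at the two ends of the path at B3LYP/def2-SVP//B3LYP-D3(BJ)/def2-SVP in the gas phase that comes to 9.0 kcal/mol. The remaining value is a reaction energy in electronic energy between the minima at the two ends of the path at M06-2X/def2-TZVP//B3LYP-D3(BJ)/def2-SVP in the gas phase that comes to 7.3 kcal/mol.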